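A forecaster saw the structures, the bonds that change, and the level and medium of the calculation. It saw no energy, no length and no charge from that calculation. The reaction as drawn is `c1cc(ccc1C(C)(C)C)CN(C)C(c1n(C)nc([c:9]1[Cl:4])C)=O.[O-:5][c:7]1ccc(F)cc1>>[O:5]([c:9]1c(C(=O)N(Cc2ccc(C(C)(C)C)cc2)C)n(C)nc1C)[c:7]1ccc(F)cc1.[Cl-:4]`. In kind, the step is an attack by an anion on an aromatic carbon that carries a halogen. In the substrate C9 is a carbon of the five-membered ring with two nitrogens, and it bears Cl4. The ring carbon next to it bears the amide group. In the 4-fluorophenoxide the negative charge stands on O5, which is bonded to C7. The new bond is C9-O5, and C9-Cl4 breaks to give chloride.

The forecaster reasoned that C9 is the carbon of this pyrazole ring that normally attracts electrophiles rather than nucleophiles. It argued that the ring nitrogens could not hold the incoming negative charge well. The forecaster judged the neighbouring amide carbonyl to be the only real help, and it thought that group a weak acceptor. The forecaster thought the phenoxide a weak nucleophile. The forecaster reasoned that in the gas phase the anion would be bound to the substrate by ion-dipole contacts, and that this binding must be given up at the saddle point. The forecaster concluded that each of these would push the barrier up. The forecaster judged that a poorly activated ring should give a transition state late in bond formation. It expected C9-O5 to be substantially formed there. It expected C9-Cl4 to be clearly stretched, and it reasoned that chloride is a good leaving group that departs in concert with the attack.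

Energies and structures come from OrbMol v2, which is a neural network potential. For the numbers below, barriers count from the complex of the two partners, as gas-phase electronic energy. The charges and the Wiberg bond orders stem from GFN2-xTB.

The step costs a barrier of 32.0 kcal/mol. The blind guess of 33.0 kcal/mol for the barrier was 1.0 kcal/mol too high. For the overall step the figure is a reaction energy of -21.4 kcal/mol between the path's two minima, the products staying together as one complex. A single conformer and arrangement of the partners was followed, and a lower one may exist.

Now the saddle point itself. The substrate has taken up electron density at the transition state, and the 4-fluorophenoxide has given up electron density at the saddle point. Its bonds appear as C9-O5 with a bond order of 0.60 at the saddle, C9-Cl4 with a bond order of 0.81 and C7-O5 with a bond order of 1.13.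

The lengths come next. On the oxygen side the calculation sets a C9-O5 distance of 1.38 Å at the end of the path beside a C9-O5 length of 1.66 Å at the saddle. The guess of 1.80 Å for C9-O5 proved 0.14 Å too long. On the chlorine side the optimised structures have a C9-Cl4 length of 1.72 Å in the path's first minimum and a C9-Cl4 distance of 1.85 Å at the transition state. The guess of 2.15 Å for C9-Cl4 came out 0.30 Å too long. The potential imitates ωB97M-V in def2-TZVPD. The energy of the saddle point was lowered by three tenths of a kcal/mol, to match DFT on similar steps.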